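Take nothing on trust, not even the drawing; read it atom by atom. The reactant is a six-membered ring. In `N#CC[C@H:7]1[CH:4]=[CH:5][CH2:2][O:3][S@:1]1=O`, C7 carries a cyanomethyl group and is bonded to S1, and S1 carries an oxygen outside the ring besides its ring oxygen O3. O3 is bonded to C2, a ring methylene, and C2 to C5. C4 and C5 share the one carbon-carbon double bond of the ring, and C4 is bonded to C7.

The whole step, as drawn, is `N#CC[C@H:7]1[CH:4]=[CH:5][CH2:2][O:3][S@:1]1=O>>N#CC/[CH:7]=[CH:4]/[CH:5]=[CH2:2].O=[S:1]=[O:3]`. As drawn, from left to right, this step is a retro-hetero-Diels-Alder loss of sulfur dioxide from a sultine to a diene.

What the two sides demand can be read without any calculation. Two bonds break, C7-S1 and C2-O3. Each of the two carbons C7 and C2 loses its heteroatom, and S1 and O3 stay bonded to each other and leave as one unit. C7-C4 rises to a double bond, C5-C2 rises to a double bond, and C4-C5 drops to a single bond. O3-S1 rises to a double bond, S1 keeps its other oxygen, and the right side shows sulfur dioxide, `O=S=O`. The cyanomethyl group stays on C7 in the diene `C=C/C=C/CC#N`.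

A drawing carries bonds and leaves the energies open, and a sceptic wants the terms fixed. Unless something else is named, an energy here is an electronic energy at B3LYP-D3(BJ)/def2-SVP in the gas phase, and a barrier is counted from the minimum at the reactant end of the path. Likewise, by bond order is meant the Wiberg bond order in the IAO basis, by charge the IAO charge.

How long are C7-S1 and C2-O3 near the opening of the stretch, and where does the energy stand there? At 2% of the stretch of the path in which the bonds change the electronic energy at B3LYP-D3(BJ)/def2-SVP in the gas phase is 4.8 kcal/mol above the minimum at the reactant end of the path, with C7-S1 at 1.93 Å (bond order 0.75), C2-O3 at 1.45 Å (0.91).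

Where does the transition state lie? The transition state comes at 51% of the stretch of the path in which the bonds change. What remains of C7-S1 and C2-O3 at that spot? At 51% of the stretch of the path in which the bonds change the electronic energy at B3LYP-D3(BJ)/def2-SVP in the gas phase is 21.3 kcal/mol above the minimum at the reactant end of the path, with C7-S1 at 2.32 Å (bond order 0.37), C2-O3 at 1.93 Å (0.42). How far have the bond changes come by then? Judged by how far the bond changes have come at the transition state, 56% on average (under 40% early, over 60% late), the transition state is central; the per cent of the stretch says where it lies on the way, which is another measure.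

How high is the saddle, then? The climb comes out as a barrier in electronic energy above the minimum at the reactant end of the path at B3LYP-D3(BJ)/def2-SVP in the gas phase that comes to 21.3 kcal/mol. Beside it stands a barrier in electronic energy above the minimum at the reactant end of the path at ωB97M-V/def2-TZVP//B3LYP-D3(BJ)/def2-SVP in the gas phase that comes to 26.0 kcal/mol. The path runs in one stage.

Beyond the saddle the watch stays on C7 and C2. How much of C7-S1 and C2-O3 survives towards the close of the stretch? At 99% of the stretch of the path in which the bonds change the electronic energy at B3LYP-D3(BJ)/def2-SVP in the gas phase is 11.8 kcal/mol above the minimum at the reactant end of the path, with C7-S1 at 2.72 Å (bond order 0.08), C2-O3 at 2.65 Å (0.05).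

The point at 99% of that stretch is not the path's end: its energy stands 3.0 kcal/mol above the minimum at the product end of the path. The calculation gives a reaction energy in electronic energy between the minima at the two ends of the path at B3LYP-D3(BJ)/def2-SVP in the gas phase that comes to 8.8 kcal/mol.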